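`O=c1o[cH:8][c:1](-c2ccccc2)[cH:7][cH:9]1.[CH:4]#[CH:5]>>O=C1O[C@H:8]2[C:1](c3ccccc3)=[CH:7][C@@H:9]1[CH:4]=[CH:5]2`

`O=c1o[cH:8][c:1](-c2ccccc2)[cH:7][cH:9]1.OC[C:4]#[CH:5]>>O=C1O[C@@H:8]2[C:1](c3ccccc3)=[CH:7][C@H:9]1[C:4](CO)=[CH:5]2`

The two reactions drawn here belong to one class: read from left to right, each is a Diels-Alder reaction of a 2-pyrone with an alkyne.

Both members share one diene, a pyrone carrying a phenyl group. The pyrone is a six-membered lactone ring of one oxygen and five carbons, one of them the carbonyl carbon. Around that ring, C8 stands on the ring oxygen, C1 bears the phenyl group, C7 is a ring carbon with a hydrogen, and C9 stands on the carbonyl carbon. Two bonds form in each reaction, C9-C4 and C8-C5, and none breaks as drawn. In the same step, C7-C1 rises to a double bond, C9-C7 drops to a single bond, and C1-C8 drops to a single bond, while C4-C5 drops from a triple to a double bond.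

The alkyne is where the members part. In the hydrogen member it is acetylene, with a hydrogen on C4 and one on C5. In the hydroxymethyl member it is propargyl alcohol: C5 bears a hydrogen, and C4 bears a hydroxymethyl group in place of the hydrogen. That group is the one change between the members, and it sits directly on C4, an atom of the new bond C9-C4.

Each product is a bridged bicyclic lactone with C8 and C9 as bridgeheads. Three bridges of two atoms join them: C1 and C7, with the phenyl group on C1; C4 and C5; and the ring oxygen with the carbonyl carbon.

The numbers compared are barriers at B3LYP-D3(BJ)/def2-SVP in the gas phase; at 1.0 kcal/mol or less a gap counts as too close to call; both members' barriers are counted from the separated molecules; both kinds of energy are computed on one set of geometries, optimised at B3LYP-D3(BJ)/def2-SVP, with the harmonic frequencies from there; a free energy here means 298.15 K and an ideal gas at 1 atm for every molecule; two freely moving molecules have become one body at the saddle point, which trades translation and rotation for vibration, and the free energy counts this trade where the electronic energy does not.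

The hydrogen member's barrier stands at 17.6 kcal/mol and the hydroxymethyl member's at 15.3 kcal/mol in electronic energy; the gap is 2.3 kcal/mol, and the lower barrier is the hydroxymethyl member's.

In free energy the barrier is 29.1 kcal/mol for the hydrogen member and 28.9 kcal/mol for the hydroxymethyl member; at 0.2 kcal/mol apart the two are too close to call.

The hydrogen member's barrier moves by +11.5 kcal/mol from electronic energy to free energy, the hydroxymethyl member's by +13.6 kcal/mol; with its sign, as the hydroxymethyl member's barrier less the hydrogen member's, the gap reads -2.3 kcal/mol and then -0.2 kcal/mol: a move of 2.1 kcal/mol.

With 533 pairs of 315 reactions of this class counted, a barrier's move has a median size of 13.3 kcal/mol, a gap's move one of 0.6 kcal/mol, and eight of ten gaps move by no more than 1.9 kcal/mol; 344 of the pairs have a gap that is called in electronic energy: in free energy the order is kept in 265 of these, turned round in 4 and too close to call in 75; this pair is one of those counted.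

When a further pair of the class is taken up, the gap in electronic energy stands for the gap in free energy, give or take 1.9 kcal/mol in eight cases of ten; the barriers themselves move at least twice as far: 13.3 kcal/mol in the median against 0.6 kcal/mol; these numbers are on the change of the kind of energy alone, not on how true the harmonic treatment is.

The gap of this pair moves by 2.1 kcal/mol, which lies beyond the 1.9 kcal/mol that covers eight cases of ten; the pair's order, called in electronic energy, comes too close to call in free energy.

How often such an estimate holds was counted on some computed cases of the class; for further cases it may hold less often.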